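Two bonds have to form in `F[C:7]F.C[C:4]1=[CH:3]CCCC1=O>>C[C@@:4]12C(=O)CCC[C@@H:3]1[C:7]2(F)F`: C7-C4 and C7-C3. In the same step C4-C3 drops to a single bond. As drawn, from left to right, this step is an addition of a singlet carbene to an alkene (cyclopropanation). Partner A is `F[C:7]F`, which bears C7, and partner B is `C[C:4]1=[CH:3]CCCC1=O`, which bears C3 and C4.

Start with what the drawing shows. Partner A is a single carbon with two fluorine atoms on it, and C7 is that carbon. Partner B is a six-membered ring that holds a ketone group. The two ends of its double bond are unlike. C4 carries a methyl group and stands next to the carbon of the ketone group, while C3 carries one hydrogen and a ring methylene group. In the product C7 is joined to both of these ring atoms, so a three-membered ring now shares an edge with the six-membered one.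

That drawing leaves several things open. Does the new ring close in one passage, or does something sit between the two partners and the product? How long are C7-C4 and C7-C3 at the top of the path, and how far has each come? Which partner gives up electrons? What does it cost to bend each partner into shape?

On the first question, the path has a single stage. The optimised saddle point has 2.52 Å for C7-C4 and 1.98 Å for C7-C3 at the transition state. In the finished product the calculation has a C7-C4 distance of 1.50 Å at the product end of the path and a C7-C3 distance of 1.47 Å.

To follow the electrons we need a scale: bond orders are Wiberg bond orders in the IAO basis and charges are IAO charges. The saddle point carries C7-C4 with a bond order of 0.30 at the transition state, C7-C3 with a bond order of 0.45 and C4-C3 with a bond order of 1.41. Between the two ends of the path, the two forming bonds have made 38% of their change in bond order on average, and the saddle point is early. As for the sequence, along the path C7-C4 lags behind C7-C3. The motion across the top has a single imaginary frequency of 397i cm-1. C7-C3 makes up 76% of the stretching of the two forming bonds in the imaginary mode.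

Now the question of who gives electrons to whom. Partner B has given up 0.10 e of charge at the transition state, and partner A has taken up 0.10 e of charge at the transition state.

Next comes the cost of the whole operation. For the energies, here the level is B3LYP-D3(BJ)/def2-SVP in the gas phase, energies are told in free energy (low modes after Grimme, 1 atm) and a barrier is measured from the separated molecules, save where something else is named. Bending is the first item to price, and a look at the two partners settles it: the electronic distortion energy of partner B at B3LYP-D3(BJ)/def2-SVP in the gas phase, 6.2 kcal/mol, is larger than that of partner A, 0.8 kcal/mol. Contact between the bent partners comes to an electronic interaction energy of -6.0 kcal/mol between the two distorted partners at the transition state at B3LYP-D3(BJ)/def2-SVP in the gas phase.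

How high is the climb from the starting materials? The calculation gives a barrier of 14.5 kcal/mol at B3LYP-D3(BJ)/def2-SVP in the gas phase, in free energy (low modes after Grimme, 1 atm), above the separated molecules. And where does the step end? The two sides of the equation are separated by a -33.6 kcal/mol reaction energy at B3LYP-D3(BJ)/def2-SVP in the gas phase, in free energy (low modes after Grimme, 1 atm), between the separate, relaxed molecules of the two sides. On the same geometries the more reliable ωB97M-V/def2-TZVP puts this step's barrier 8.5 kcal/mol higher than B3LYP-D3(BJ)/def2-SVP does. ωB97M-V/def2-TZVP also gives this step a reaction energy of -28.3 kcal/mol in free energy, though there it is not clearly the better level.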